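Let us begin with what the forecaster could see and what was hidden from it. It had the two drawn structures, the list of bonds that change, the method and the medium. It had no energy, no geometry and no charge from the calculation. We write the reaction on the board as `C[S-:6].C[CH:5](C)[F:8]>>C[S:6][CH:5](C)C.[F-:8]`, and we fix the names: partner A is `C[S-:6]`, which bears S6, and partner B is `C[CH:5](C)[F:8]`, which bears C5 and F8. Reading the drawing is free for everybody. S6 carries the formal negative charge. C5 bears one hydrogen, two methyl groups and F8. S6-C5 forms, C5-F8 breaks, and the fluorine ends up as a free anion.

Now the reasoning from the structures alone. The forecaster pictured a substitution in which the sulfur would come in opposite the fluorine while the fluorine departs in the same event. The forecaster judged the thiolate to be soft and polarizable, and it reasoned that the attack as such should be easy in a polar aprotic medium. The forecaster thought the difficulty should lie with the leaving group, since it reasoned that the carbon-fluorine bond would be strong and that a small, hard anion would get only limited help from the medium. The forecaster argued that the two methyl groups on the central carbon should add to the cost. From all this one would expect a barrier above that of a heavier halide. On geometry, the forecaster reasoned that a poor leaving group facing a strong nucleophile should push the saddle point toward the product side. It thought that the fluorine would have to be pulled out a long way, and it expected the sulfur-carbon contact to be already engaged by then.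

Then we turn to the optimised saddle point, and we take the bonds one by one. For the forming bond we find an S6-C5 distance of 2.64 Å at the transition state, against an S6-C5 distance of 1.85 Å at the product end of the path. On that distance, the blind forecast of 2.45 Å for S6-C5 at the transition state was 0.19 Å too short. The breaking bond starts with a C5-F8 distance of 1.43 Å at the reactant end of the path, and the saddle point has a C5-F8 distance of 1.99 Å at the transition state. The forecast of 1.95 Å for C5-F8 was 0.04 Å too short, which counts as a hit. The three reacting atoms make an angle S6-C5-F8 of 157° at the transition state, and the structure carries a single imaginary frequency of 462i cm-1.

How far along is each bond? A convention before we answer: by bond order is meant the Wiberg bond order in the IAO basis, by charge the IAO charge, at B3LYP-D3(BJ)/ma-def2-SVP (with p functions on hydrogen). The saddle point shows S6-C5 with a bond order of 0.37 at the transition state and C5-F8 with a bond order of 0.32. Translated into progress, S6-C5 has covered 38% of the way to its product bond order, while C5-F8 has covered 60% of the way to its product bond order. Averaging is done for us as well: the two forming and breaking bonds have made 49% of their change in bond order on average. As to where the saddle point lies on the path, the blind forecast that the transition state would be late does not hold: the saddle point is central.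

The charges go on the board in pairs. On the sulfur we have a charge of -0.90 e on S6 at the reactant end of the path and a charge of -0.62 e on S6 at the transition state. On the fluorine we have a charge of -0.40 e on F8 at the reactant end of the path and a charge of -0.75 e on F8 at the transition state. Counted over whole molecules, partner A has given up 0.30 e of charge at the transition state.

What remains is the energy, and here a second convention is needed: unless something else is named, an energy here is an enthalpy at ωB97X-D/def2-TZVP on geometries from B3LYP-D3(BJ)/ma-def2-SVP (with p functions on hydrogen) in a conductor-like polarizable continuum model of acetonitrile, and a barrier is counted from the separated molecules; the geometries were optimised in that medium too. Across the whole step the calculation finds a -5.7 kcal/mol reaction energy in enthalpy between the separate, relaxed molecules of the two sides at ωB97X-D/def2-TZVP//B3LYP-D3(BJ)/ma-def2-SVP (with p functions on hydrogen) in a conductor-like polarizable continuum model of acetonitrile. The climb to the saddle point comes out as a barrier of 30.3 kcal/mol in enthalpy above the separated molecules at ωB97X-D/def2-TZVP//B3LYP-D3(BJ)/ma-def2-SVP (with p functions on hydrogen) in a conductor-like polarizable continuum model of acetonitrile. For this height, the blind forecast of 28.0 kcal/mol for the barrier in enthalpy above the separated molecules at ωB97X-D/def2-TZVP//B3LYP-D3(BJ)/ma-def2-SVP (with p functions on hydrogen) in a conductor-like polarizable continuum model of acetonitrile was 2.3 kcal/mol too low.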